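`CC[C@@:8]1(C(F)(F)F)[CH2:3][C:6](=O)[O:4]1>>CC[C:8](C(F)(F)F)=[O:4].O=[C:6]=[CH2:3]`

`CC[C@@:8]1(c2cc(F)cc(F)c2)[CH2:3][C:6](=O)[O:4]1>>CC[C:8](c1cc(F)cc(F)c1)=[O:4].O=[C:6]=[CH2:3]`

Each of the two reactions drawn here, read from left to right, is a [2+2] cycloreversion of a beta-lactone to a ketene and a carbonyl compound.

The single change between the two structures is the group on C8. The trifluoromethyl member carries a trifluoromethyl group on this carbon, bonded through the carbon of that group. The 3,5-difluorophenyl member carries a benzene ring, bonded through one ring carbon, with a fluorine atom at each of the two meta positions. Each reactant contains a four-membered lactone ring. Around that ring, C8 is bonded to the methylene carbon C3, C3 to the carbonyl carbon C6, C6 to the ring oxygen O4, and O4 back to C8. Outside the ring, C6 bears its carbonyl oxygen and C8 bears an ethyl group in both members. The two reactions make and break the same bonds: C3-C8 breaks and O4-C6 breaks, on opposite sides of the ring, and no new bond forms between separate fragments. C3-C6 rises to a double bond, and C8-O4 rises to a double bond. The changed group therefore stands directly on a reacting atom: C8 loses its bond to C3, while the bond from C8 to the group itself stays intact. C8 and O4 end up as the carbonyl unit of a ketone that bears the ethyl group and the changed group. C3, C6 and the carbonyl oxygen on C6 make up ketene, the same product in both reactions.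

The zero of both barriers is the reactant at its lowest located minimum; one set of geometries, from B3LYP-D3(BJ)/def2-SVP, serves both levels; at 1.0 kcal/mol or less a gap counts as too close to call; electronic energy and the gas phase hold for every barrier here. The trifluoromethyl member comes to a barrier of 59.5 kcal/mol at M06-2X/def2-TZVP, the 3,5-difluorophenyl member to one of 54.5 kcal/mol; the 3,5-difluorophenyl member's is the lower by 5.0 kcal/mol. At ωB97M-V/def2-TZVP the calculation gives 59.5 kcal/mol for the trifluoromethyl member and 55.7 kcal/mol for the 3,5-difluorophenyl member: the two lie 3.8 kcal/mol apart, and the 3,5-difluorophenyl member has the lower barrier. Between M06-2X/def2-TZVP and ωB97M-V/def2-TZVP the two barriers move by 0.0 kcal/mol (the trifluoromethyl member) and +1.2 kcal/mol (the 3,5-difluorophenyl member); the 3,5-difluorophenyl member's barrier less the trifluoromethyl member's makes a gap of -5.0 kcal/mol before the change and of -3.8 kcal/mol after, a move of 1.2 kcal/mol. Across 170 counted pairs of 138 reactions in this class, a barrier's move has a median size of 0.6 kcal/mol, a gap's move one of 0.5 kcal/mol, and eight of ten gaps move by no more than 0.9 kcal/mol; of the 134 pairs whose gap is called at M06-2X/def2-TZVP, the order is kept at ωB97M-V/def2-TZVP by 115, turned round by none and too close to call for 19; this pair is one of those counted. Where a further pair of the class comes in, the gap at M06-2X/def2-TZVP carries over to ωB97M-V/def2-TZVP as it is, within 0.9 kcal/mol in eight cases of ten; the barriers themselves move somewhat further: 0.6 kcal/mol in the median against 0.5 kcal/mol, less than twice as far; these numbers are on the change of level alone, not on how true either level is. Worked on this pair: a move of 1.2 kcal/mol, beyond the 0.9 kcal/mol that eight of ten keep; the 3,5-difluorophenyl member has the lower barrier at M06-2X/def2-TZVP and at ωB97M-V/def2-TZVP alike: the order holds.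

How often such an estimate holds was counted on some computed cases of the class; for further cases it may hold less often.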